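In `O=C(C(F)(F)F)[C:2]1=[CH:6][C@@H:7](c2ccccc2)[N:3]=[N:1][CH2:8]1` the phenyl group sits on C7 and a methylene carbon stands at C8, each bonded to one nitrogen of the azo unit N3=N1. The trifluoroacetyl group sits on C2, and C2 carries the ring double bond to C6. Written out, the change is `O=C(C(F)(F)F)[C:2]1=[CH:6][C@@H:7](c2ccccc2)[N:3]=[N:1][CH2:8]1>>O=C(C(F)(F)F)[C:2](/[CH:6]=[CH:7]\c1ccccc1)=[CH2:8].[N:3]#[N:1]`.

As drawn, from left to right, this step is a retro-Diels-Alder loss of dinitrogen from a 3,6-dihydropyridazine to a diene.

The drawn structures require that C7-N3 and C8-N1 break. They also require that C7-C6 and C2-C8 each rise to a double bond and that C6-C2 drops to a single bond.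

How high should the barrier stand? The forecaster reasoned that the phenyl group on C7 would delocalize the developing electron density as the C7-N3 bond stretched. The forecaster expected the trifluoroacetyl group to extend its conjugation into the new diene and to ease the transition state through the same delocalization. The forecaster argued that both effects should bring the barrier below that of an unsubstituted ring of this type.

The forecaster reasoned that two lost carbon-nitrogen single bonds would be set against a new nitrogen-nitrogen pi bond and a new carbon-carbon pi bond. It expected a further gain from a diene conjugated with the carbonyl and the phenyl ring. It judged that the exceptional strength of the nitrogen triple bond should make the net electronic energy strongly downhill.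

The energies can now be set out, with their convention stated once: the level is ωB97M-V/def2-TZVP//B3LYP-D3(BJ)/def2-SVP in the gas phase and the energies are given in electronic energy, unless something else is named; a barrier is counted from the reactant at its lowest located minimum. The calculation gives a barrier in electronic energy above the reactant at its lowest located minimum at ωB97M-V/def2-TZVP//B3LYP-D3(BJ)/def2-SVP in the gas phase that comes to 12.5 kcal/mol.

The blind forecast of 27.0 kcal/mol for the barrier in electronic energy above the reactant at its lowest located minimum at ωB97M-V/def2-TZVP//B3LYP-D3(BJ)/def2-SVP in the gas phase came out 14.5 kcal/mol too high.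

The same saddle point can be quoted in other kinds of energy. The first correction yields a barrier in electronic energy with zero-point energy above the reactant at its lowest located minimum at ωB97M-V/def2-TZVP//B3LYP-D3(BJ)/def2-SVP in the gas phase that comes to 10.8 kcal/mol. The enthalpy of activation is the difference in enthalpy between the transition state and the reactant, each with its zero-point and thermal energy. For this quantity the saddle point shows a barrier in enthalpy above the reactant at its lowest located minimum at ωB97M-V/def2-TZVP//B3LYP-D3(BJ)/def2-SVP in the gas phase that comes to 10.9 kcal/mol. Free energy comes next, with a barrier in free energy (harmonic, 1 atm) above the reactant at its lowest located minimum at ωB97M-V/def2-TZVP//B3LYP-D3(BJ)/def2-SVP in the gas phase that comes to 11.3 kcal/mol. The treatment of the low modes brings a barrier in free energy (low modes after Grimme, 1 atm) above the reactant at its lowest located minimum at ωB97M-V/def2-TZVP//B3LYP-D3(BJ)/def2-SVP in the gas phase that comes to 11.0 kcal/mol. The other standard state brings a barrier in free energy (harmonic, 1 M) above the reactant at its lowest located minimum at ωB97M-V/def2-TZVP//B3LYP-D3(BJ)/def2-SVP in the gas phase that comes to 11.3 kcal/mol and a barrier in free energy (low modes after Grimme, 1 M) above the reactant at its lowest located minimum at ωB97M-V/def2-TZVP//B3LYP-D3(BJ)/def2-SVP in the gas phase that comes to 11.0 kcal/mol.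

The count also has a starting point of its own at the near end of the path, and from there the step shows a barrier in electronic energy above the minimum at the reactant end of the path at ωB97M-V/def2-TZVP//B3LYP-D3(BJ)/def2-SVP in the gas phase that comes to 12.5 kcal/mol.

What remains is where the step leads. The step ends with a reaction energy in electronic energy between the separate, relaxed molecules of the two sides at ωB97M-V/def2-TZVP//B3LYP-D3(BJ)/def2-SVP in the gas phase that comes to -33.6 kcal/mol.

The blind forecast of -42.0 kcal/mol for the reaction energy in electronic energy between the separate, relaxed molecules of the two sides at ωB97M-V/def2-TZVP//B3LYP-D3(BJ)/def2-SVP in the gas phase came out 8.4 kcal/mol too low.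

The path has a reaction energy in electronic energy between the minima at the two ends of the path at ωB97M-V/def2-TZVP//B3LYP-D3(BJ)/def2-SVP in the gas phase that comes to -35.0 kcal/mol. The same path has a reaction energy in electronic energy between the minima at the two ends of the path at B3LYP-D3(BJ)/def2-SVP in the gas phase that comes to -30.2 kcal/mol.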